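Bonds to make and break in `CCC[C@H:7]([CH3:2])[O:1][C:4](SC)=[S:8]>>CCC[CH:7]=[CH2:2].CS[C:4](=[O:1])[SH:8]`: H2-S8 forms, H2-C2 breaks, C7-O1 breaks. The step drawn here, read from left to right, is a Chugaev elimination. Notes on the starting material, `CCC[C@H:7]([CH3:2])[O:1][C:4](=[S:8])SC`: one molecule in, two out. It's a xanthate ester. C7 is a stereocentre carrying one hydrogen, a propyl chain, the methyl carbon C2 and the ester oxygen O1. H2 is one of the three hydrogens on C2. O1 links C7 to C4, and C4 carries a methylthio group and S8, a thione sulfur. The reacting atoms are H2, C2, C7, O1, C4 and S8, and at the saddle point they form a ring of six atoms. On the alkene side, `[CH2:2]=[CH:7]CCC`, C2-C7 rises to a double bond, which leaves C2 as a methylene end and C7 with its hydrogen and the propyl chain. On the other side, `CS[C:4](=[O:1])[SH:8]`, O1-C4 rises to a double bond, giving a carbonyl at C4, while C4-S8 drops to a single bond and S8 now bears the former H2 as a thiol sulfur. Both barriers are electronic energies in the gas phase, counted from the reactant at its lowest located minimum, on geometries from B3LYP-D3(BJ)/def2-SVP. This step's barrier is 37.1 kcal/mol at B3LYP-D3(BJ)/def2-SVP and 35.6 kcal/mol at B3LYP-D3(BJ)/def2-TZVP: it moves by -1.5 kcal/mol. Over 105 steps of the class, computed alike, that change has a median of -1.6 kcal/mol; its middle eight tenths run from -2.3 kcal/mol to -1.0 kcal/mol: this step lies inside that span. What carries over to a next step computed alike is the barrier at B3LYP-D3(BJ)/def2-SVP plus the class's median, with an allowance of 0.7 kcal/mol, as an estimate of the barrier at B3LYP-D3(BJ)/def2-TZVP: it held in eight of ten or more of these steps. With nothing added this step's barriers at B3LYP-D3(BJ)/def2-SVP and at B3LYP-D3(BJ)/def2-TZVP lie 1.5 kcal/mol apart; adding the median gives 35.5 kcal/mol and leaves 0.1 kcal/mol: within the allowance. The 105 steps counted include this step.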